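Student: One nitro diene, two possible products from the same hydrogen shift; how do I tell what separates the two routes?

Start with what the drawing shows. The reactant is `O=[N+]([O-])[CH2:8]/[CH:7]=[CH:6]\[CH:1]=[CH2:2]`. C8 carries the nitro group and two hydrogens, one of them H8. Next to C8 comes the C7-C6 double bond, drawn cis, and then C1 and the terminal methylene C2. The whole change reads `O=[N+]([O-])[CH2:8]/[CH:7]=[CH:6]\[CH:1]=[CH2:2]>>O=[N+]([O-])/[CH:8]=[CH:7]/[CH:6]=[CH:1]\[CH3:2]`. H8-C8 breaks and H8-C2 forms. C8-C7 rises to a double bond, and so does C6-C1. C7-C6 drops to a single bond, and so does C1-C2. The list of bonds is identical for both routes. They are told apart by the name of the product. The EZ-alkenes path ends at `[CH3:2]/[CH:1]=[CH:6]\[CH:7]=[CH:8]\[N+](=O)[O-]`, with the nitro group trans to C6 across C8-C7. The ZZ-alkenes path ends at `[CH3:2]/[CH:1]=[CH:6]\[CH:7]=[CH:8]/[N+](=O)[O-]`, with the nitro group cis to C6.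

Before any number, here is how someone who sees the structures alone might argue. The forecaster pictured the chain curling up so that H8 would bridge C8 and C2. It reasoned that one of the two remaining groups on C8 would have to sit on the inside of that curl while the other would point outward. The forecaster inferred from the trans product that the nitro group would be outside on the EZ-alkenes path. It inferred from the cis product that the nitro group would be inside on the ZZ-alkenes path. The forecaster thought that the inner place would press the nitro group against its neighbours and would twist it out of conjugation with the new double bond. The forecaster expected that the EZ-alkenes path would have the lower barrier, by a clear margin.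

A word on conventions: unless something else is named, an energy here is an electronic energy at ωB97M-V/def2-TZVP on geometries from B3LYP-D3(BJ)/def2-SVP in the gas phase, and a barrier is counted from the reactant at its lowest located minimum. On the question of which route: the blind forecast that the EZ-alkenes path would have the lower barrier holds: the barrier in electronic energy above the reactant at its lowest located minimum at ωB97M-V/def2-TZVP//B3LYP-D3(BJ)/def2-SVP in the gas phase on the EZ-alkenes path, 35.2 kcal/mol, is lower than that on the ZZ-alkenes path, 38.4 kcal/mol. The blind forecast of 4.0 kcal/mol for the gap by which the EZ-alkenes path would lie below the other, both barriers taken in electronic energy above the reactant at its lowest located minimum at ωB97M-V/def2-TZVP//B3LYP-D3(BJ)/def2-SVP in the gas phase, came out 0.8 kcal/mol too large, which counts as a hit.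

Now follow each path to its saddle point. For the language of bond change, charges are IAO charges and bond orders are Wiberg bond orders in the IAO basis, at B3LYP-D3(BJ)/def2-SVP. The optimised EZ-alkenes structure has H8-C2 at 1.43 Å and H8-C8 at 1.42 Å at the EZ-alkenes transition state, and H8-C8 and H8-C2 are about equally far along at the EZ-alkenes transition state. Turning to the other route, the hydrogen sits with H8-C2 at 1.40 Å and H8-C8 at 1.46 Å at the ZZ-alkenes transition state, and at the ZZ-alkenes transition state, H8-C8 and H8-C2 are about equally far along. As for the place along the way, the transition state is central in both paths.

With both geometries in hand, the verdict can be given. In the calculation, the barrier in electronic energy above the reactant at its lowest located minimum at ωB97M-V/def2-TZVP//B3LYP-D3(BJ)/def2-SVP in the gas phase of the ZZ-alkenes path lies 3.2 kcal/mol above that of the EZ-alkenes path. Accordingly, the EZ-alkenes path is favoured over the ZZ-alkenes path, of the paths computed.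

What sets the two saddle points apart? Look at the bond that is being given up: H8-C8 at the ZZ-alkenes transition state, 1.46 Å, is longer than that bond at the EZ-alkenes transition state, 1.42 Å. Look next at the charges: the two paths are about the same in the charge on H8, the charge on C8 and the charge on C2, all at the transition state. The product side differs too: the reaction energy in electronic energy between the separate, relaxed molecules of the two sides at ωB97M-V/def2-TZVP//B3LYP-D3(BJ)/def2-SVP in the gas phase on the EZ-alkenes path, -3.4 kcal/mol, is lower than that on the ZZ-alkenes path, -0.5 kcal/mol. Finally, the same comparison at the geometry's own level: the barrier in electronic energy above the reactant at its lowest located minimum at B3LYP-D3(BJ)/def2-SVP in the gas phase on the EZ-alkenes path, 31.4 kcal/mol, is lower than that on the ZZ-alkenes path, 33.4 kcal/mol.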